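The dipole `[CH:7]#[N+:5][CH2-:9]` offers two carbon ends, and neither bears a substituent: C7 carries one hydrogen and is triply bonded to N5, which holds the formal positive charge, while C9 is a methylene end with the formal negative charge, singly bonded to N5. The alkyne `COC(=O)C[C:6]#[CH:2]` has two different ends: C2 carries a hydrogen, whereas C6 carries a methylene group that links it to the methyl ester. Each dipole end can meet either alkyne carbon, and that gives the fork. Path 1 is drawn as `[CH:7]#[N+:5][CH2-:9].COC(=O)C[C:6]#[CH:2]>>COC(=O)C[C:6]1=[CH:2][CH:7]=[N:5][CH2:9]1`: C7-C2 forms and C9-C6 forms. Path 2 is drawn as `[CH:7]#[N+:5][CH2-:9].COC(=O)C[C:6]#[CH:2]>>COC(=O)C[C:6]1=[CH:2][CH2:9][N:5]=[CH:7]1`: C7-C6 forms and C9-C2 forms. Both products hold a five-membered ring. In the product of path 1, `COC(=O)C[C:6]1=[CH:2][CH:7]=[N:5][CH2:9]1`, the ring carbon C6 with the side chain is bonded to the saturated C9. In the product of path 2, `COC(=O)C[C:6]1=[CH:2][CH2:9][N:5]=[CH:7]1`, C6 is bonded to C7, which has a double bond to N5. C2-C6 is a triple bond in the alkyne and a double bond in each product, and C7-N5 likewise drops from a triple to a double bond on both paths.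

From these structures the forecaster judged that the side chain on C6 would perturb the alkyne only weakly and that C2 would carry the larger orbital coefficient. The forecaster reasoned that C7 would act as the nucleophilic site and that it would best match C2. The forecaster argued that orbital matching would decide the orientation. The forecaster expected that path 1 would have the lower barrier, and it guessed a definite gap by which path 1 would lie below path 2.

Unless something else is named, barriers are counted from the separated molecules and given in electronic energy, in the gas phase, at ωB97M-V/def2-TZVP//B3LYP-D3(BJ)/def2-SVP. On the orientation, the blind forecast that path 1 would have the lower barrier does not hold: the barrier in electronic energy above the separated molecules at ωB97M-V/def2-TZVP//B3LYP-D3(BJ)/def2-SVP in the gas phase on path 2, 7.4 kcal/mol, is lower than that on path 1, 8.5 kcal/mol. The blind forecast of 2.0 kcal/mol for the gap by which path 1 would lie below the other, both barriers taken in electronic energy above the separated molecules at ωB97M-V/def2-TZVP//B3LYP-D3(BJ)/def2-SVP in the gas phase, came out 3.1 kcal/mol too large.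

The two saddle points come next, and the opening question is how far each new bond has come. The bond orders are of Wiberg's kind, in the IAO basis, at B3LYP-D3(BJ)/def2-SVP. For the pair C7-C2 and C9-C6 on path 1, C7-C2 has made 20% of its change in bond order at the transition state of path 1, and C9-C6 has made 21% of its change in bond order. At the transition state of path 1, C9-C6 and C7-C2 are about equally far along. In path 2 the pair of bonds is C7-C6 and C9-C2: C7-C6 has made 19% of its change in bond order at the transition state of path 2, and C9-C2 has made 22% of its change in bond order. C9-C2 and C7-C6 are about equally far along at the transition state of path 2.

How the two saddle points rank in energy is the next matter. Path 2 is favoured over path 1, of the paths computed, and the barrier in electronic energy above the separated molecules at ωB97M-V/def2-TZVP//B3LYP-D3(BJ)/def2-SVP in the gas phase of path 2 lies 1.1 kcal/mol below that of path 1.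

What sets the two transition states apart? Progress is one candidate: the mean share of their change in bond order that the two forming bonds have made at the transition state of path 1, 20%, and that at the transition state of path 2, 20%, are about the same. Position along the path is a second matter: the transition state is early in both paths. The balance between the two forming bonds is a third: the synchronicity at the transition state of path 2, 0.93, is smaller than that at the transition state of path 1, 0.99. The products offer a further comparison: the reaction energy in electronic energy between the separate, relaxed molecules of the two sides at ωB97M-V/def2-TZVP//B3LYP-D3(BJ)/def2-SVP in the gas phase on path 1, -97.1 kcal/mol, and that on path 2, -96.7 kcal/mol, are about the same. One further pair of barriers remains: the barrier in electronic energy above the separated molecules at B3LYP-D3(BJ)/def2-SVP in the gas phase on path 1, 5.7 kcal/mol, and that on path 2, 5.2 kcal/mol, are about the same.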